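`Clc1cccc(/[C:11]([CH:8]=[CH2:10])=[CH:2]/[CH:7]=[CH:3]\[CH3:4])c1`

H4-C10 to make, H4-C4 to break, in `Clc1cccc(/[C:11]([CH:8]=[CH2:10])=[CH:2]/[CH:7]=[CH:3]\[CH3:4])c1>>Clc1cccc([C:11](=[CH:8]/[CH3:10])/[CH:2]=[CH:7]\[CH:3]=[CH2:4])c1`. As drawn, from left to right, this step is a [1,7]-sigmatropic hydrogen shift.

The reactant, `[CH2:10]=[CH:8]/[C:11](=[CH:2]\[CH:7]=[CH:3]/[CH3:4])c1cccc(Cl)c1`, has an open carbon chain, seven atoms long if I walk it from the methyl carbon C4 through C3, C7, C2, C11 and C8 to C10. Three double bonds alternate with single bonds along it: C3-C7, C2-C11 and C8-C10. At one end, C4 is bonded to C3 and carries three hydrogens, and H4 is the one that moves. At the other end, C10 is a methylene end, doubly bonded to C8 and carrying two hydrogens. C3, C7, C2 and C8 each carry one hydrogen. C11 is the one chain atom with a substituent: a phenyl ring with a chlorine meta to the point of attachment. Double-bond geometry as drawn: C2 and C4 lie on the same side of C3-C7, and C7 and C8 lie on the same side of C2-C11.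

Moving H4 shifts every double bond of the chain by one position. C8-C10 drops to a single bond, C2-C11 drops to a single bond and C3-C7 drops to a single bond. C4-C3 rises to a double bond, C7-C2 rises to a double bond and C11-C8 rises to a double bond.

In the product, `[CH2:4]=[CH:3]/[CH:7]=[CH:2]\[C:11](=[CH:8]/[CH3:10])c1cccc(Cl)c1`, C10 is a methyl carbon on C8, with H4 among its three hydrogens, and C4 is a methylene end with two hydrogens. C11 keeps the aryl group and is now doubly bonded to C8. C2 and C10 lie on the same side of C11-C8, and C11 and C3 lie on the same side of C7-C2.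

On geometries from B3LYP-D3(BJ)/def2-SVP throughout: electronic energies in the gas phase, with barriers from the reactant at its lowest located minimum. From B3LYP/def2-SVP to B3LYP-D3(BJ)/def2-SVP this step's barrier goes from 23.8 kcal/mol to 21.8 kcal/mol: by -2.0 kcal/mol. The 151 steps of its class computed alike show -2.3 kcal/mol in the median for that change, eight of ten between -5.0 kcal/mol and -0.9 kcal/mol: this step lies inside that span. What to allow for on a next step of this class computed alike: 2.7 kcal/mol around the barrier at B3LYP/def2-SVP with the class's median added, as in eight of ten or more of these steps. Held against this step: the sum, 21.5 kcal/mol, lies 0.3 kcal/mol from the barrier at B3LYP-D3(BJ)/def2-SVP, 21.8 kcal/mol: inside the allowance.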